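`Br[C:3]#[N+:9][O-:2].O=C1C=CC(=O)N1C[CH:1]=[CH2:7]>>O=C1C=CC(=O)N1C[C@H:1]1[C:3](Br)=[N:9][O:2][CH2:7]1`

`[CH:3]#[N+:9][O-:2].O=C1C=CC(=O)N1C[CH:1]=[CH2:7]>>O=C1C=CC(=O)N1C[C@H:1]1[CH:3]=[N:9][O:2][CH2:7]1`

The pair shown is made of two reactions of a single class: from left to right as drawn, a 1,3-dipolar cycloaddition of a nitrile oxide to an alkene each time.

The same alkene stands on the left-hand side of both the bromo member and the hydrogen member: a maleimide ring whose nitrogen carries an allyl group, with C1 as the inner alkene carbon and C7 as the methylene end. Beside it stands in each case a nitrile oxide, a chain of C3, N9 and O2 with a triple bond C3-N9, a formal positive charge on N9 and a formal negative charge on O2. The right-hand side of each reaction is a single molecule, in which a five-membered ring of C1, C3, N9, O2 and C7 has closed. Two bonds are new on that side: C3-C1 forms, and O2-C7 forms. C1-C7 drops to a single bond, C3-N9 drops to a double bond, and the formal charges on N9 and O2 are gone. The one group that is changed stands on C3: a bromine atom in the bromo member, a hydrogen atom in the hydrogen member. On the left-hand side it sits directly on the nitrile oxide carbon, an atom whose bonds change. On the right-hand side it sits on the same atom, C3, now a ring carbon bonded to C1 and doubly bonded to N9.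

What is compared throughout is the electronic reaction energy in the gas phase; lower means more negative or less positive, and a lower member is named only where the two differ by more than 1.0 kcal/mol; a reaction energy is, for both members, the difference between the separate, relaxed molecules of the two sides, left-hand side subtracted from right-hand side; structures are not part of the comparison: reactants and products are those optimised at B3LYP-D3(BJ)/def2-SVP for both levels. At M06-2X/def2-TZVP the reaction energy of the bromo member is -55.0 kcal/mol and that of the hydrogen member -47.8 kcal/mol; the two differ by 7.2 kcal/mol, with the bromo member the lower. Taken at ωB97M-V/def2-TZVP, the reaction energy is -58.8 kcal/mol in the bromo member's case and -50.4 kcal/mol in the hydrogen member's; the bromo member's reaction energy is the lower of the two, by 8.4 kcal/mol. Subtracting the bromo member's reaction energy from the hydrogen member's gives the energy of a formal exchange: the hydrogen member's reaction forwards, the bromo member's backwards. As the level changes, the bromo member's reaction energy shifts by -3.8 kcal/mol, the hydrogen member's by -2.6 kcal/mol: the difference goes from +7.2 kcal/mol to +8.4 kcal/mol, a change of 1.2 kcal/mol. Within the class (865 counted pairs from 961 reactions), by size, reaction energies shift by 4.3 kcal/mol in the median and differences change by 0.3 kcal/mol; eight in ten differences change by no more than 0.7 kcal/mol; a lower member can be named at M06-2X/def2-TZVP in 595 pairs: at ωB97M-V/def2-TZVP the same member is lower in 561, the other in none, and the call is too close in 34; that count includes this pair. On a further pair from this class, carry the difference at M06-2X/def2-TZVP over unchanged; eight times out of ten the difference at ωB97M-V/def2-TZVP lies within 0.7 kcal/mol of that; the ranking is kept in 561 of 595 ranked pairs; the 0.3 kcal/mol of a difference compares with 4.3 kcal/mol for a reaction energy on its own: at least double; agreement between the two settings is counted; the accuracy of either level is a separate matter. Carried over unchanged, this pair's difference would be off by 1.2 kcal/mol, outside the 0.7 kcal/mol allowed; and the bromo member keeps the lower reaction energy from M06-2X/def2-TZVP to ωB97M-V/def2-TZVP.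

How often such an estimate holds was counted on some computed cases of the class; for further cases it may hold less often.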